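`C=C[N:1]=[N+:5]=[N-:7].C1C[CH:4]=[C:3](C2OCCO2)C1`

Take your pen, everyone, and draw a ring of five atoms: N1, N5 and N7 from the azide, C3 and C4 from the alkene. That ring is where the bonds change in today's case. Here is the reaction as drawn, with the labels on the reacting atoms: `C=C[N:1]=[N+:5]=[N-:7].C1C[CH:4]=[C:3](C2OCCO2)C1>>C=C[N:1]1[N:5]=[N:7][C@H:4]2CCC[C@@:3]12C1OCCO1`. The step drawn here, read from left to right, is a 1,3-dipolar cycloaddition of an azide to an alkene.

Now read the left side with me. What does N1 carry? The vinyl group. The chain runs N1, N5, N7, with the formal positive charge on N5 and the formal negative charge on N7. And the other molecule? C3 and C4 share the double bond of a five-membered carbon ring. C3 also carries a second five-membered ring, one with two oxygens, and C4 carries a hydrogen.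

Which bonds must form? You have two to draw: N1-C3 forms, and N7-C4 forms. Now look at the right side and see what else the drawing demands. C3-C4 drops to a single bond, and N1-N5 drops to a single bond. N1 still carries the vinyl group, and it now stands in a new ring, fused to the carbon ring at C3 and C4.

Fix the conventions in your notes. The setting, unless another is named: electronic energy, B3LYP-D3(BJ)/def2-SVP, the gas phase, with a barrier measured from the complex of the two partners. By bond order is meant the Wiberg bond order in the IAO basis, by charge the IAO charge. The path runs in one stage.

Keep your eye on N1-C3 and N7-C4, the two new bonds. Once 25% of the stretch of the path in which the bonds change lies behind, the electronic energy at B3LYP-D3(BJ)/def2-SVP in the gas phase has come to 14.4 kcal/mol above the complex of the two partners; N1-C3 measures 2.35 Å (bond order 0.15), N7-C4 measures 2.34 Å (0.18).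

Where, then, does the transition state lie? The transition state is reached at 40% of the stretch of the path in which the bonds change. How high is it? The calculation gives a 16.0 kcal/mol barrier in electronic energy above the complex of the two partners at B3LYP-D3(BJ)/def2-SVP in the gas phase, with a 21.0 kcal/mol barrier in electronic energy above the complex of the two partners at ωB97M-V/def2-TZVP//B3LYP-D3(BJ)/def2-SVP in the gas phase right beside it. And how far have the two forming bonds come at that point? Early or late is judged here by the bond orders: on average the two forming bonds have come 31% of their way at the transition state (early under 40%, late over 60%), which makes it early; the place on the way, in per cent of the stretch, is a second measure.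

What do N1-C3 and N7-C4 look like on the way down from the transition state? Once 76% of the stretch of the path in which the bonds change lies behind, the electronic energy at B3LYP-D3(BJ)/def2-SVP in the gas phase has come to 0.8 kcal/mol above the complex of the two partners; N1-C3 measures 1.88 Å (bond order 0.66), N7-C4 measures 1.71 Å (0.81).

From the point at 76% of that stretch the energy has 28.5 kcal/mol yet to fall to the minimum at the product end of the path. The step as a whole comes out with a reaction energy of -27.7 kcal/mol in electronic energy between the minima at the two ends of the path at B3LYP-D3(BJ)/def2-SVP in the gas phase.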